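The bonds to be made and broken stand in the reaction as drawn, `CC(C)[C:9]([CH-:8][N+:2]#[C:3]C)=[C:7](C)[CH3:10]>>CC(C)/[C:9](=[CH:8]/[N:2]=[CH:3]/C)[C:7](C)=[CH2:10]`. The step drawn here, read from left to right, is a [1,6] shift of hydrogen from a methyl group, cis to the dipole on the far carbon of the vinyl group, to the nitrile carbon of a C-vinyl nitrile ylide, giving a 2-azatriene. H10-C3 forms and H10-C10 breaks. In the reactant, N2 bears the formal positive charge and C8 the formal negative charge. N2 is triple-bonded to C3, and C3 also carries a methyl group. C8 bears one hydrogen and is joined to C9, which carries an isopropyl group and a double bond to C7. C7 carries two methyl groups: C10, the source of H10, and one further methyl group. The chain from C10 through C7, C9, C8 and N2 to C3 counts six heavy atoms, with H10 at one end of it in the reactant and at the other end in the product. The product carries no formal charges. C3 now bears the former H10 and its methyl group and is double-bonded to N2. C10-C7 rises to a double bond, with C10 as a methylene end. C9-C8 rises to a double bond, and C7-C9 drops to a single bond. One level throughout, B3LYP-D3(BJ)/def2-SVP, gas phase, geometries and harmonic frequencies included; in this class one molecule passes through the saddle point; each barrier is taken from the reactant at its lowest located minimum. No vibration is ever at rest; what all of them keep at absolute zero is the zero-point energy, and its change enters the barrier. A correction of -2.2 kcal/mol leads from this step's barrier of 10.2 kcal/mol in electronic energy to 8.0 kcal/mol with zero-point energy. 166 of this class's steps give a median correction of -2.2 kcal/mol; their middle four fifths span -2.5 kcal/mol to -2.0 kcal/mol; the step told here lies inside that range. To estimate a further step of this class, take 2.2 kcal/mol off its electronic barrier and expect to be within 0.3 kcal/mol, as for at least four in five counted steps. Here: 8.0 kcal/mol with the median correction, 8.0 kcal/mol by the calculation: 0.0 kcal/mol apart, inside the margin.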